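How high is the barrier for this azide adding to this alkene, and where do we start counting it from?

Let's start with the drawing: `Fc1c(F)c(F)c([N:2]=[N+:6]=[N-:9])c(F)c1F.C[C:8](C)=[CH:7]CC#N>>C[C:8]1(C)[N:9]=[N:6][N:2](c2c(F)c(F)c(F)c(F)c2F)[C@H:7]1CC#N`. N2 of the azide carries the pentafluorophenyl ring, N6 stands in the middle, and N9 is the terminal nitrogen. On the alkene, C8 bears two methyl groups, while C7 bears one hydrogen and a methylene that leads to the cyano group. The new bonds N2-C7 and N9-C8 close a ring of five atoms, and C7-C8 and N2-N6 each drop to a single bond.

As drawn, from left to right, this step is a 1,3-dipolar cycloaddition of an azide to an alkene.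

Before any number, think about what the structures suggest. From the structures, the forecaster expected both partners to lose conjugation on the way to the saddle point, but was mistaken about the alkene, whose double bond is not conjugated to begin with. The forecaster reasoned that the linear azide must also pay for its distortion. It expected some extra cost from this pairing, because the terminal nitrogen would match C7 better. That cost should be partly offset by keeping the aryl group away from the dimethyl carbon. The forecaster expected a clear release of energy, since two sigma bonds would replace two pi bonds. It expected less release than for a terminal alkene, since a trisubstituted alkene should start out stabilised.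

Now we need a convention, so let's fix one. The setting, unless another is named: electronic energy, ωB97M-V/def2-TZVP//B3LYP-D3(BJ)/def2-SVP, the gas phase, with a barrier measured from the separated molecules.

The saddle point then comes with a barrier of 17.2 kcal/mol at ωB97M-V/def2-TZVP//B3LYP-D3(BJ)/def2-SVP in the gas phase, in electronic energy, above the separated molecules. The blind forecast of 22.0 kcal/mol for the barrier in electronic energy above the separated molecules at ωB97M-V/def2-TZVP//B3LYP-D3(BJ)/def2-SVP in the gas phase proved 4.8 kcal/mol too high.

You asked about the starting point, and this is where it matters. The same saddle point carries a second number, a barrier of 25.4 kcal/mol at ωB97M-V/def2-TZVP//B3LYP-D3(BJ)/def2-SVP in the gas phase, in electronic energy, above the complex of the two partners. Counted from the complex of the two partners the barrier in electronic energy at B3LYP-D3(BJ)/def2-SVP in the gas phase is 10.0 kcal/mol higher than counted from the separated molecules. Keep basis-set superposition in mind: with a double-zeta basis, partners that sit close use each other's basis functions, so the complex and the saddle point both come out a few kcal/mol too low relative to the separated molecules.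

Now keep the structures fixed and change only the method.

On the geometries optimised at B3LYP-D3(BJ)/def2-SVP, the saddle point's and those of the minima on both sides, the barrier in electronic energy above the separated molecules in the gas phase comes to 10.3 kcal/mol at B3LYP-D3(BJ)/def2-SVP, 9.1 kcal/mol at B3LYP-D3(BJ)/6-31G(d), 14.3 kcal/mol at M06-2X/6-31G(d), 20.5 kcal/mol at ωB97X-D/def2-TZVP and 17.2 kcal/mol at ωB97M-V/def2-TZVP.

Take the shifts one at a time. With B3LYP-D3(BJ)/def2-SVP as the reference, B3LYP-D3(BJ)/6-31G(d)//B3LYP-D3(BJ)/def2-SVP gives a barrier, counted from the separated molecules, that is 1.2 kcal/mol lower, in electronic energy in the gas phase. Next, with B3LYP-D3(BJ)/def2-SVP as the reference, M06-2X/6-31G(d)//B3LYP-D3(BJ)/def2-SVP gives a barrier, counted from the separated molecules, that is 4.0 kcal/mol higher, in electronic energy in the gas phase. Then, with B3LYP-D3(BJ)/def2-SVP as the reference, ωB97X-D/def2-TZVP//B3LYP-D3(BJ)/def2-SVP gives a barrier, counted from the separated molecules, that is 10.2 kcal/mol higher, in electronic energy in the gas phase.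

Finally, let's follow the path on to the product.

The step has a reaction energy of -23.7 kcal/mol at ωB97M-V/def2-TZVP//B3LYP-D3(BJ)/def2-SVP in the gas phase, in electronic energy, between the minima at the two ends of the path. The path also has a reaction energy of -18.4 kcal/mol at B3LYP-D3(BJ)/def2-SVP in the gas phase, in electronic energy, between the minima at the two ends of the path. The two sides show a reaction energy of -33.8 kcal/mol at ωB97M-V/def2-TZVP//B3LYP-D3(BJ)/def2-SVP in the gas phase, in electronic energy, between the separate, relaxed molecules of the two sides. The blind forecast of -27.0 kcal/mol for the reaction energy in electronic energy between the separate, relaxed molecules of the two sides at ωB97M-V/def2-TZVP//B3LYP-D3(BJ)/def2-SVP in the gas phase proved 6.8 kcal/mol too high.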